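`C[C@@H:4]1[CH2:1][C:3](CC#N)=[N:7]1>>C/[CH:4]=[N:7]\[C:3](CC#N)=[CH2:1]`

`C[C@@H:4]1[CH2:1][C:3](c2c(F)c(F)c(F)c(F)c2F)=[N:7]1>>C/[CH:4]=[N:7]\[C:3](c1c(F)c(F)c(F)c(F)c1F)=[CH2:1]`

The two reactions shown share their class: either one, taken from left to right as drawn, is a four-electron ring opening of a 1-azetine.

Both the cyanomethyl member and the pentafluorophenyl member are built on one skeleton of four atoms, C1, C3, N7 and C4, with a methyl group on C4. On the left-hand side of each reaction stands a four-membered ring of three carbons and one nitrogen. Its ring bonds are C1-C3, C3-N7, N7-C4 and C1-C4, and C3-N7 is drawn as the double bond. On the right-hand side stands an open chain running from C1 through C3 and N7 to C4, with C1 as a methylene end. C1-C4 breaks, and the ring is gone. C1-C3 rises to a double bond, and N7-C4 rises to a double bond. C3-N7 drops to a single bond.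

The one group that is changed stands on C3, an atom whose bonds change. On the left-hand side, C3 is the ring carbon double-bonded to N7. On the right-hand side, C3 is the inner carbon of the C1-C3 double bond and is singly bonded to N7. In the cyanomethyl member, the group is joined to C3 through its methylene carbon, and its cyano group stands one atom further off. In the pentafluorophenyl member, the group is joined to C3 through a ring carbon, and its five fluorines stand on the other carbons of that aromatic ring.

For both members the reaction energy is taken between the reactant and the product, each at its lowest located minimum, right-hand side less left-hand side; gas phase and electronic energy are common to the four reaction energies; the same structures, those optimised at B3LYP-D3(BJ)/def2-SVP, are used at both levels; lower means more negative or less positive, and a lower member is named only where the two differ by more than 1.0 kcal/mol.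

The cyanomethyl member has a reaction energy of -5.9 kcal/mol at B3LYP-D3(BJ)/def2-SVP, the pentafluorophenyl member one of -3.4 kcal/mol, so that the cyanomethyl member lies 2.5 kcal/mol lower.

At ωB97M-V/def2-TZVP the reaction energy of the cyanomethyl member is -1.9 kcal/mol and that of the pentafluorophenyl member -0.2 kcal/mol; the difference comes to 1.7 kcal/mol, and the lower value belongs to the cyanomethyl member.

On paper, the pentafluorophenyl member's reaction forwards and the cyanomethyl member's backwards add up to an exchange, whose energy is the pentafluorophenyl member's reaction energy less the cyanomethyl member's.

The cyanomethyl member's reaction energy shifts by +4.0 kcal/mol between B3LYP-D3(BJ)/def2-SVP and ωB97M-V/def2-TZVP; the pentafluorophenyl member's shifts by +3.2 kcal/mol; the difference between the two changes by 0.8 kcal/mol, from +2.5 kcal/mol to +1.7 kcal/mol.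

The count for this class covers 399 pairs built from 336 reactions: one reaction energy shifts by 5.2 kcal/mol and a pair's difference by 0.8 kcal/mol (median sizes); in eight pairs out of ten the difference changes by 1.6 kcal/mol at most; ranking is possible at B3LYP-D3(BJ)/def2-SVP for 308 pairs: at ωB97M-V/def2-TZVP the ranking comes out the same in 261, opposite in none, too close to call in 47; that count includes this pair.

On a further pair from this class, take the difference at ωB97M-V/def2-TZVP to be its value at B3LYP-D3(BJ)/def2-SVP: within 1.6 kcal/mol of that value eight times out of ten; in 261 of the 308 ranked pairs the lower member stays the same; one reaction energy alone shifts by 5.2 kcal/mol in the median, at least double the 0.8 kcal/mol of a difference; what is measured is the change of level, not the error of either level.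

This pair's own difference changes by 0.8 kcal/mol between the two settings, within the rule's 1.6 kcal/mol; at B3LYP-D3(BJ)/def2-SVP as at ωB97M-V/def2-TZVP, the lower reaction energy belongs to the cyanomethyl member.

How often such an estimate holds was counted on some computed cases of the class; for further cases it may hold less often.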